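A: Groups first, on `c1[c:2](Nc2cccc(C(F)(F)F)c2)[c:6]([cH:5]cc1)-[c:4]1[n:1]([CH3:3])c(O)n[n:7]1`, molecule A, a triazole joined through carbon to a benzene ring. Of the four atoms beside the axis of molecule A, N7 is bare, N1 bears a methyl group, C5 bears a hydrogen and C2 bears a nitrogen substituent. The nitrogen on C2 is an amine nitrogen, and it leads on to a second benzene ring bearing a trifluoromethyl group.

B: Now `c1(ccc(c(NC(c2c[n:17][n:16]([c:14]2[NH:15][CH2:9]C)-[c:10]2[c:18](ccc[cH:11]2)[CH3:13])=O)c1)C)C(=O)Nc1nocc1`, molecule B, a pyrazole joined through nitrogen to a benzene ring. Around N16-C10 of molecule B, C14 bears a nitrogen substituent, N17 is bare, C18 bears a methyl group and C11 bears a hydrogen. The nitrogen on C14 is N15, an amine nitrogen carrying an ethyl group.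

A: Our numbers have one origin. The source of energies and coordinates is OrbMol v2, a neural network potential. Both axes link a five-membered ring to a six-membered ring, yet C4-C6 joins carbon to carbon, while N16-C10 joins nitrogen to carbon. The methyl and the nitrogen substituent also swap rings between the two drawings.

B: These molecules differ in more than the groups beside the axis. Away from the axis, molecule A has a hydroxyl group on its triazole, and molecule B has an amide on its pyrazole, leading to a methylbenzene ring and then to an isoxazole.

A: What moves in each?

B: The step, each time, is a turn about the bond that joins two aromatic rings, through the plane. Take the hydrogens first: H3 belongs to the methyl on N1, and H5 sits on C5.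

A: Then walk the first one through. In the flat form of molecule A N1 lines up with C5, and N7 with C2. On the edge where N1 of molecule A faces C5, the closest contact at the top of the barrier is H3···H5 at 2.09 Å. At the top of the barrier the twist of one ring against the other of molecule A comes to 3°; it is about 40° in the starting form and about 30° in the final form.

B: On the second drawing, H9 sits on the ethyl carbon bonded to N15, H11 on C11, and H13 on the methyl at C18. At the top of the barrier C14 of molecule B faces C11 and N17 faces C18. At the top of the barrier, where C14 of molecule B meets C11, H9···H11 is down to 2.05 Å. At the top of the barrier, where N17 of molecule B meets C18, N17···H13 is down to 2.48 Å. In the starting form the angle between the two ring planes of molecule B is about 70°, at the top of the barrier 15°, in the final form about 60°. The torsion C14-N16-C10-C18 of molecule B is 162° at the top of the barrier. N16-C10 of molecule B moves from 1.43 Å through 1.44 Å at the top of the barrier to 1.43 Å. In the starting form the angle N16-C10-C18 of molecule B is 119°, at the top of the barrier 121°, in the final form 120°. The group joined through N15-C14 of molecule B turns as well.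

A: Energies now. Energies are gas-phase electronic energy, counted from the first minimum. We find a climb of 2.9 kcal/mol to the saddle point for molecule A and a barrier of 11.8 kcal/mol for molecule B. One starting conformer of each molecule was followed. Each path ran from its start across one top to its end. A single way over the top was located per molecule, and others may exist.

B: Then the ends. The end of molecule A lies 1.8 kcal/mol above the start. The end minus the start of molecule B is 0.4 kcal/mol, too little to call one the lower. The potential imitates ωB97M-V with def2-TZVPD.

A: Now set the two climbs side by side. Molecule B has the higher barrier, 8.9 kcal/mol above that of molecule A.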